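The starting material `[H]/N=[C:8]1\[CH:9]=[C:5](C)[CH2:6]1` is a four-membered carbon ring. C8 carries the exocyclic imine nitrogen, with its hydrogen. C5 carries a methyl group and is double-bonded to C9. C6 is the methylene carbon, sitting between C5 and C8. The product `C[C:5]([CH:9]=[C:8]=N)=[CH2:6]` is an open chain, so one ring bond has to go.

Reading one drawing against the other, C6-C8 breaks. C6-C5 rises to a double bond, which leaves C6 as a terminal methylene end. C5-C9 drops to a single bond. C8-C9 rises to a double bond, and C8 now holds two double bonds in a row, one to C9 and one to nitrogen. The methyl group stays on C5 throughout, and no atom leaves or joins the molecule. At the saddle point the reacting atoms C5, C6, C8 and C9 form a ring of four atoms.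

The saddle point and the minima on both sides of it were optimised at B3LYP-D3(BJ)/def2-SVP; the other levels are single points on those geometries. What I want to know as somebody who reads such numbers in papers is plain. How high is the climb out of the ring at the level of the geometries? What does each of the other levels give for the same climb? What is the energy balance between ring and open chain? How far does each level stand from the starting one?

A word on bookkeeping comes before any energy: barriers are counted from the minimum at the reactant end of the path; unless something else is named they are given in electronic energy, in the gas phase, at B3LYP-D3(BJ)/def2-SVP.

For the ring opening, on the geometries optimised at B3LYP-D3(BJ)/def2-SVP, the saddle point's and those of the minima on both sides, the barrier in electronic energy above the minimum at the reactant end of the path in the gas phase comes to 35.3 kcal/mol at B3LYP-D3(BJ)/def2-SVP, 35.8 kcal/mol at B3LYP/def2-SVP and 37.2 kcal/mol at M06-2X/def2-TZVP.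

Now the balance between the two ends. The geometries' own level yields a reaction energy in electronic energy between the minima at the two ends of the path at B3LYP-D3(BJ)/def2-SVP in the gas phase that comes to 1.5 kcal/mol. Leaving the basis set alone, the next single point returns a reaction energy in electronic energy between the minima at the two ends of the path at B3LYP/def2-SVP//B3LYP-D3(BJ)/def2-SVP in the gas phase that comes to 1.7 kcal/mol. The remaining level has a reaction energy in electronic energy between the minima at the two ends of the path at M06-2X/def2-TZVP//B3LYP-D3(BJ)/def2-SVP in the gas phase that comes to 1.3 kcal/mol.

That leaves the differences in the climb, taken in the same order of levels. For the first of the two single points, set against B3LYP-D3(BJ)/def2-SVP, B3LYP/def2-SVP//B3LYP-D3(BJ)/def2-SVP moves the barrier, counted from the minimum at the reactant end of the path, by 0.5 kcal/mol, which counts as about the same, both in electronic energy in the gas phase. For the second, set against B3LYP-D3(BJ)/def2-SVP, M06-2X/def2-TZVP//B3LYP-D3(BJ)/def2-SVP raises the barrier, counted from the minimum at the reactant end of the path, by 1.8 kcal/mol, both in electronic energy in the gas phase.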